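`O=Cc1ccc([C:4]#[N+:8][S-:1])cc1.Br[C:5]#[CH:9]`

Both reactions share the same reacting core. An aromatic ring carries a linear chain of C4, N8 and S1, with C4 bonded to the ring, and the alkyne `[CH:9]#[C:5]Br` brings C5, which bears the bromine, and C9, which bears a hydrogen. Two bonds form, C4-C5 and S1-C9. The product of each reaction holds a new five-membered ring of one sulfur, one nitrogen and three carbons, with the bromine still in place. For the formyl member the whole change reads `O=Cc1ccc([C:4]#[N+:8][S-:1])cc1.Br[C:5]#[CH:9]>>O=Cc1ccc(-[c:4]2[n:8][s:1][cH:9][c:5]2Br)cc1`.

What differs between the two reactions? The one change lies in the group across the aromatic ring from the chain: `O=Cc1ccc([C:4]#[N+:8][S-:1])cc1` has a formyl group and `CCC(=O)c1ccc([C:4]#[N+:8][S-:1])cc1` a propanoyl group. The carbonyl carbon of the first bears a hydrogen, and that of the second bears an ethyl chain. This group stands on no reacting atom and next to none. It is separated from C4 by the whole ring. Does a change so placed reach the barrier at all? And does it reach the two new bonds alike?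

The barrier comes first. Unless something else is named, an energy here is an electronic energy at ωB97M-V/def2-TZVP on geometries from B3LYP-D3(BJ)/def2-SVP in the gas phase, and a barrier is counted from the separated molecules. From the formyl member to the propanoyl member the barrier in electronic energy above the separated molecules at ωB97M-V/def2-TZVP//B3LYP-D3(BJ)/def2-SVP in the gas phase goes up by 1.3 kcal/mol, from 10.9 kcal/mol to 12.2 kcal/mol.

What, then, do the two transition states look like? The substituted ring is bonded to C4. The question goes to C4-C5, and then to S1-C9 at the other end of the chain. Bond orders are Wiberg bond orders in the IAO basis, at B3LYP-D3(BJ)/def2-SVP. Set side by side, the two members are about the same in the C4-C5 distance, the S1-C9 distance, the share of its change in bond order that C4-C5 has made and the share of its change in bond order that S1-C9 has made, all at the transition state.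

Within each member, which of the two new bonds has come further? At the transition state of the formyl member, S1-C9 and C4-C5 are about equally far along, and at the transition state of the propanoyl member, S1-C9 and C4-C5 are about equally far along.

Where on the path does this point lie? For this pair, the transition state is early in both members.

Where does the step end, once the ring is closed? Comparing the two products with their starting molecules, the reaction energy in electronic energy between the separate, relaxed molecules of the two sides at ωB97M-V/def2-TZVP//B3LYP-D3(BJ)/def2-SVP in the gas phase for the formyl member, -91.4 kcal/mol, and that for the propanoyl member, -90.9 kcal/mol, are about the same.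

One question remains: what does the method behind the geometries give for the two barriers? Here the barrier in electronic energy above the separated molecules at B3LYP-D3(BJ)/def2-SVP in the gas phase for the propanoyl member, 9.2 kcal/mol, is higher than that for the formyl member, 7.8 kcal/mol.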